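For the step `CCC[C:7]#[N+:8][S-:3].COC(=O)O[CH:9]=[CH2:6]>>CCC[C:7]1=[N:8][S:3][CH2:6][C@H:9]1OC(=O)OC`, which bonds change between which atoms, and how far apart do two calculations of its barrier lie?

One molecule is a chain of three reacting atoms, C7, N8 and S3. C7 carries a straight propyl chain and no hydrogen, and a triple bond joins it to N8. N8 bears the formal positive charge, and S3, at the end of the chain, bears the formal negative charge and no further group. The other molecule, methyl vinyl carbonate, has its reacting atoms in the carbon-carbon double bond C9-C6. C9 carries one hydrogen and the oxygen of the methyl carbonate group, and C6 is a methylene end with two hydrogens. The step drawn here, read from left to right, is a 1,3-dipolar cycloaddition of a nitrile sulfide to an alkene.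

Two bonds form, and each joins one end of the three-atom chain to one end of the double bond. C7-C9 forms between the carbon with the propyl chain and the carbon with the carbonate oxygen. S3-C6 forms between the sulfur and the methylene end. C9-C6 drops to a single bond. C7-N8, drawn as a triple bond in the reactant, is drawn as a double bond in the product. The nitrogen-sulfur bond is drawn single on both sides, and the methyl carbonate group keeps its drawn connections throughout.

The product holds a new five-membered ring of C7, N8, S3, C6 and C9, and it carries no formal charges. The propyl chain stands on C7, which now bears a double bond to N8. S3 links N8 to C6, and C6 keeps its two hydrogens. C9 bears the carbonate oxygen and one hydrogen, and it is drawn as a stereocentre with a defined configuration.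

Both barriers are electronic energies in the gas phase, counted from the separated molecules, on geometries from B3LYP-D3(BJ)/def2-SVP. At B3LYP/def2-SVP this step's barrier is 14.0 kcal/mol, at B3LYP-D3(BJ)/def2-SVP 5.5 kcal/mol: a move by -8.5 kcal/mol. Among the 453 steps of its class computed alike the median move is -9.6 kcal/mol; between -11.5 kcal/mol and -7.5 kcal/mol lie eight of ten: this step lies inside that span. What to allow for on a next step of this class computed alike: 2.1 kcal/mol around the barrier at B3LYP/def2-SVP with the class's median added, as in eight of ten or more of these steps. This step's own sum, 4.4 kcal/mol, misses its barrier at B3LYP-D3(BJ)/def2-SVP by 1.1 kcal/mol: within the allowance.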